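`C=C/[CH:4]=[N+:9](\C)[CH2-:5].CO[CH:2]=[CH2:7]>>C=C[C@@H:4]1[N:9](C)[CH2:5][C@H:2](OC)[CH2:7]1`

`C/[N+:9]([CH2-:5])=[CH:4]\C.CO[CH:2]=[CH2:7]>>CO[C@@H:2]1[CH2:5][N:9](C)[C@H:4](C)[CH2:7]1`

The pair shown is made of two reactions of a single class: from left to right as drawn, a 1,3-dipolar cycloaddition of an azomethine ylide to an alkene each time.

Same in both, the vinyl member and the methyl member: the alkene partner, with its double bond between C2 and C7, a methoxy group on C2, and C7 as a bare methylene end. Left-hand side, each time: two separate molecules, that alkene and an azomethine ylide. In the ylide, N9 carries a methyl group and a formal plus charge, has a double bond to C4 and a single bond to C5, and C5 is a methylene carbon with a formal minus charge. Right-hand side, each time: one neutral molecule built on a five-membered ring of N9, C5, C2, C7 and C4, so one nitrogen and four carbons.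

New on the right: C4-C7 forms and C5-C2 forms, and these two bonds close the ring. C4-N9 drops to a single bond. C7-C2 drops to a single bond. The formal charges on N9 and C5 are gone.

The one group that changes is on C4: vinyl in the vinyl member, methyl in the methyl member. It sits directly on an atom whose bonds change, on both sides: on the left on the carbon double-bonded to N9, on the right on the ring carbon between N9 and C7.

At neither level is a structure relaxed again: reactants and products stand as optimised at B3LYP-D3(BJ)/def2-SVP; gas phase and electronic energy are common to the four reaction energies; which member has the lower, that is the more negative, reaction energy is said only for differences above 1.0 kcal/mol; a reaction energy is, for both members, the difference between the separate, relaxed molecules of the two sides, left-hand side subtracted from right-hand side.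

For the reaction energy at M06-2X/def2-TZVP the calculation returns -59.8 kcal/mol for the vinyl member and -69.9 kcal/mol for the methyl member, so that the methyl member lies 10.1 kcal/mol lower.

The reaction energies at ωB97M-V/def2-TZVP are -65.8 kcal/mol (the vinyl member) and -74.2 kcal/mol (the methyl member): the methyl member is lower in reaction energy by 8.4 kcal/mol.

Run the methyl member's reaction forwards and the vinyl member's backwards, on paper: the energy of that exchange is the methyl member's reaction energy less the vinyl member's.

The shifts from M06-2X/def2-TZVP to ωB97M-V/def2-TZVP are -6.0 kcal/mol (the vinyl member) and -4.3 kcal/mol (the methyl member): the difference goes from -10.1 kcal/mol to -8.4 kcal/mol, a change of 1.7 kcal/mol.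

Within the class (381 counted pairs from 354 reactions), the median shift of a reaction energy is 4.5 kcal/mol in size, the median change of a difference 0.3 kcal/mol; eight in ten differences change by 0.7 kcal/mol or less; ranking is possible at M06-2X/def2-TZVP for 293 pairs: at ωB97M-V/def2-TZVP the ranking comes out the same in 272, opposite in none, too close to call in 21; this pair is part of that count.

For a pair of the class that was not counted, take the difference at ωB97M-V/def2-TZVP to be its value at M06-2X/def2-TZVP: within 0.7 kcal/mol of that value eight times out of ten; in 272 of the 293 ranked pairs the lower member stays the same; the 0.3 kcal/mol of a difference compares with 4.5 kcal/mol for a reaction energy on its own: at least double; whether either level is right in itself, these counts do not say.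

The rule, applied to this pair, misses by 1.7 kcal/mol, outside the 0.7 kcal/mol allowed; and the methyl member keeps the lower reaction energy from M06-2X/def2-TZVP to ωB97M-V/def2-TZVP.

How often such an estimate holds was counted on some computed cases of the class; for further cases it may hold less often.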